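Question: for the step `C[n:7]1[n:9][n:1][c:4](-c2ccc(-c3cccc(F)c3)o2)[n:6]1>>C[N-:7][N+:6]#[C:4]c1ccc(-c2cccc(F)c2)o1.[N:9]#[N:1]`, how high is the barrier, how long are the two breaking bonds at the transition state, and where along the path does that transition state stand?

As drawn, from left to right, this step is a loss of dinitrogen from a 2,5-disubstituted tetrazole to a nitrile imine.

The forecaster had the drawn structures before it, along with the bonds that change, the level and the medium, and it had no number of the calculation. The answer starts from that drawing. In `C[n:7]1[n:9][n:1][c:4](-c2ccc(-c3cccc(F)c3)o2)[n:6]1` the five-membered ring runs N7, N9, N1, C4, N6 and back to N7. The methyl group stands on N7. C4 carries a furan ring, and that furan ring bears a fluorophenyl group. The bonds C4-N1 and N7-N9 break in this step. The atoms N9 and N1 leave as `N#N`, and the chain of N7, N6 and C4 remains in `C[N-:7][N+:6]#[C:4]c1ccc(-c2cccc(F)c2)o1`, where the drawing shows a triple bond between N6 and C4, a formal negative charge on N7 and a formal positive charge on N6.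

The forecaster reasoned that the ring would be costly to open. It argued that both cleaving bonds had partial double-bond character. The forecaster reasoned that the departing dinitrogen would repay the cost only once its own triple bond was complete, past the transition state. It also expected the nitrile imine to be a high-energy dipole and the step to be uphill in electronic energy. The forecaster concluded that these costs would fix the height of the barrier. The forecaster assumed that both breaking bonds would be stretched clearly beyond their ring values at the transition state. The forecaster expected C4-N1 to be the longer of the two, with the developing triple bond at C4 assisting its cleavage. It reasoned that N7-N9 would be the shorter. The forecaster concluded that an uphill step with both bonds so stretched would have a late transition state.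

Now to the calculation, and to the height of the barrier. Energies are given in electronic energy at PBE0-D3(BJ)/def2-TZVP//B3LYP-D3(BJ)/def2-SVP in the gas phase, unless something else is named, and a barrier is counted from the reactant at its lowest located minimum. The calculation gives a reaction energy of 29.7 kcal/mol in electronic energy between the separate, relaxed molecules of the two sides at PBE0-D3(BJ)/def2-TZVP//B3LYP-D3(BJ)/def2-SVP in the gas phase. The step carries a barrier of 49.9 kcal/mol in electronic energy above the reactant at its lowest located minimum at PBE0-D3(BJ)/def2-TZVP//B3LYP-D3(BJ)/def2-SVP in the gas phase. The blind forecast of 38.0 kcal/mol for the barrier in electronic energy above the reactant at its lowest located minimum at PBE0-D3(BJ)/def2-TZVP//B3LYP-D3(BJ)/def2-SVP in the gas phase lies 11.9 kcal/mol under the calculated value.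

Geometry and electron distribution come next. The bond orders are of Wiberg's kind, in the IAO basis and the charges are IAO charges, at B3LYP-D3(BJ)/def2-SVP. The optimised structures set a C4-N1 distance of 1.36 Å at the reactant end of the path beside a C4-N1 distance of 1.81 Å at the transition state. The forecast of 2.05 Å for C4-N1 is 0.24 Å longer than the calculated value. Across the ring stands an N7-N9 distance of 1.33 Å at the reactant end of the path, which opens to an N7-N9 distance of 2.10 Å at the transition state. The forecast of 1.90 Å for N7-N9 is 0.20 Å shorter than the calculated value. The forecast that C4-N1 would be the longer of the two breaking bonds does not hold: N7-N9 is the longer at the transition state.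

The saddle point has a single imaginary frequency of 430i cm-1, and the path runs in one stage. C4-N1 makes up 77% of the stretching of the two breaking bonds in the imaginary mode, and N7-N9 makes up 23% of the stretching of the two breaking bonds in the imaginary mode.

The electrons can be followed atom by atom. The calculation pairs a charge of 0.15 e on N7 at the reactant end of the path with a charge of -0.15 e on N7 at the transition state. The departing nitrogen N1 has a charge of -0.22 e on N1 at the reactant end of the path and then a charge of -0.07 e on N1 at the transition state.

How far have the bonds come? The two breaking bonds carry a bond order of 0.53 for C4-N1 and a bond order of 0.36 for N7-N9. Beside them stand a bond order of 1.81 for C4-N6, a bond order of 2.49 for N9-N1 and a bond order of 1.43 for N6-N7. C4-N1 has made 60% of its change in bond order, and N7-N9 has made 72% of its change in bond order. On average the two breaking bonds stand at 66% of their change in bond order. The pair shows a synchronicity of 0.91 at the transition state. The blind forecast that the transition state would be late holds: this is a late transition state. With the geometries unchanged, a better level, ωB97M-V/def2-TZVP, gives this step a reaction energy of +25.3 kcal/mol.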